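The drawing shows an alkyne and an azide meeting: `o1nc(c2CNCCCc21)OC[C:3]#[CH:4].C1C([N:1]=[N+:2]=[N-:7])CCCC1>>[cH:4]1[n:7][n:2][n:1](C2CCCCC2)[c:3]1COc1noc2c1CNCCC2`. In the substrate, C4 carries a hydrogen and is triple-bonded to C3. C3 carries a methylene group, linked through oxygen to a fused bicyclic ring system. In the cyclohexyl azide, N1 stands on the cyclohexyl ring, N2 is the central nitrogen with a formal positive charge, and N7 is the terminal nitrogen with a formal negative charge. The two new bonds are C4-N7 and C3-N1. The product has a new five-membered ring of three nitrogens and two carbons, and the cyclohexyl ring and the methylene arm stand on neighbouring atoms of it. In kind, the step is a cycloaddition of an azide to a terminal alkyne that gives the 1,5-triazole.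

What would a reader of these structures expect for the barrier? The forecaster had the drawings, the bonds that change, the method and the questions, but no number. The forecaster reasoned that the alkyne was essentially unactivated. It thought the methylene spacer would keep any withdrawing effect weak. It also thought the fused rings would have little electronic effect. The barrier should therefore sit close to that of a small alkyl azide with a simple alkyne, and the forecaster expected the bending of both partners to be its main cost. The forecaster thought the cyclohexyl group beside N1 would add a small penalty.

Which new bond would be the shorter at the transition state? The forecaster reasoned that C4 and N7 were both unhindered and, mistakenly, that N7 was the more nucleophilic end of the azide (that end is in fact the substituted nitrogen, N1), so it expected C4-N7 to be the shorter bond. It expected C3-N1 to be the longer one. The forecaster pictured the cyclohexyl group and the methylene arm pressing against each other at that bond.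

The first question for the calculation is how high the barrier stands. A neural network potential named OrbMol v2 produced both energies and geometries. The potential approximates ωB97M-V with def2-TZVPD. A small network taught on like steps at the potential's target DFT level corrected geometries and energies alike. The measure is gas-phase electronic energy, from the complex of both partners. Between the substrate and the cyclohexyl azide stands a 22.0 kcal/mol barrier. The blind forecast of 22.0 kcal/mol for the barrier was right to the printed digit. One arrangement and conformer of the partners was followed, and a lower one is not ruled out.

What energy goes with the whole step? The calculation yields a -71.5 kcal/mol reaction energy from one end of the path to the other.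

How far have the bonds of the two partners changed at the saddle point? GFN2-xTB supplied the Wiberg bond orders and the charges. The alkyne contributes C4-C3 with a bond order of 2.58 at the saddle. The azide contributes N1-N2 with a bond order of 1.48 and N2-N7 with a bond order of 2.05. The two new bonds appear as C4-N7 with a bond order of 0.30 and C3-N1 with a bond order of 0.24.

That leaves the lengths of the new bonds. In the finished ring the computation shows C4-N7 of length 1.35 Å at the end of the path and C3-N1 measuring 1.35 Å in the path's last minimum. The optimised saddle point shows C4-N7 measuring 2.10 Å. The forecast of 2.02 Å for C4-N7 turned out 0.08 Å too short. Its other new bond shows C3-N1 measuring 2.17 Å at the saddle point. The guess of 2.25 Å for C3-N1 came out 0.08 Å too long.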